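Student: In `O=CCCC=O`, which bonds have to change to give a ring and a molecule of hydrogen, and how high is the climb?

Start with what the drawing shows. The reactant, with labels `O=[CH:4]C[CH2:6][CH:9]=[O:1]`, is a chain of four carbons with an aldehyde group at each end. C4 is the carbon of one aldehyde and carries H4. C9 is the carbon of the other aldehyde and is doubly bonded to O1. C6 is the methylene carbon next to C9, and H6 is one of its hydrogens. The products are `[H][H]` and the five-membered ring `O=[C:4]1C[CH:6]=[CH:9][O:1]1`. Four bonds are redrawn outright. C4-H4 breaks and C6-H6 breaks. H6-H4 forms, which gives the hydrogen molecule, and O1-C4 forms, which closes the ring. Alongside these, O1-C9 drops to a single bond and C9-C6 rises to a double bond. The six reacting atoms H4, C4, O1, C9, C6 and H6 make up a ring in the transition state.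

What would one expect from the structures alone? The forecaster reasoned that joining two hydrogens held by carbon should be costly. It thought that H4 would behave like a hydride and H6 like a proton, and that this meeting would ease the cost without bringing it down to an ordinary one. The forecaster judged the products to be unfavourable against the dialdehyde, so it expected a late transition state. On the sequence, the forecaster held that C6-H6 should stretch before O1-C4 closes, on the mistaken premise that C4 would need to begin giving up H4 before O1 could bind to it; an aldehyde carbon can in fact add an oxygen while keeping its hydrogen. The forecaster also expected a single passage in one stage, because the two charged fragments would recombine too readily to leave a separate stage.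

Now walk the path. Two conventions are needed: barriers are counted from the minimum at the reactant end of the path; unless something else is named they are given in electronic energy, in the gas phase, at B3LYP-D3(BJ)/def2-SVP, and charges are IAO charges and bond orders are Wiberg bond orders in the IAO basis.

Look at the reactant end, at how O1 stands to C4 and how the two hydrogens stand to each other: 4% into the stretch of the path in which the bonds change, the electronic energy at B3LYP-D3(BJ)/def2-SVP in the gas phase stands at 21.3 kcal/mol above the minimum at the reactant end of the path; H6-H4 is 1.86 Å long (bond order 0.01), O1-C4 is 2.03 Å long (0.16), C4-H4 is 1.13 Å long (0.88), C6-H6 is 1.12 Å long (0.88).

The next thing to ask is how the two carbon-hydrogen bonds go relative to one another. The calculation finds that along the path C6-H6 and C4-H4 change together. As for the ring closure set against the alpha hydrogen, the blind forecast that C6-H6 would change before O1-C4 along the path stays open: the calculation does not settle it.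

Where does the top of the path lie? According to the calculation, the transition state comes at 42% of the stretch of the path in which the bonds change. On its character, the blind forecast that the transition state would be late does not hold: judged by how far the bond changes have come, the transition state is central.

How high is that top? The calculation gives a 60.6 kcal/mol barrier in electronic energy above the minimum at the reactant end of the path at B3LYP-D3(BJ)/def2-SVP in the gas phase. Single-point energies on the same geometries give a 65.6 kcal/mol barrier in electronic energy above the minimum at the reactant end of the path at ωB97M-V/def2-TZVP//B3LYP-D3(BJ)/def2-SVP in the gas phase. On the height, the blind forecast of 78.0 kcal/mol for the barrier in electronic energy above the minimum at the reactant end of the path at B3LYP-D3(BJ)/def2-SVP in the gas phase came out 17.4 kcal/mol too high.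

Then go on to the product end and look at the hydrogen molecule, at its two former carbon partners, and at the ring bond: 94% into the stretch of the path in which the bonds change, the electronic energy at B3LYP-D3(BJ)/def2-SVP in the gas phase stands at 28.8 kcal/mol above the minimum at the reactant end of the path; H6-H4 is 0.76 Å long (bond order 0.96), O1-C4 is 1.57 Å long (0.82), C4-H4 is 2.28 Å long (0.02), C6-H6 is 2.28 Å long (0.02).

What remains is whether the passage falls into parts, and here the blind forecast that the path would run in one stage holds: along the path the bonds change in one stage.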